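Student: Which number is the barrier of this step, when one saddle point can be quoted in several ways?

Tutor: Let us begin with the drawing: `FC(F)(F)C1CC[C:7](=[O+:3][O-:9])[CH2:4]C1>>FC(F)(F)[C@H]1CC[C:7]([O:3][OH:9])=[CH:4]C1`. Six carbons make up the ring, and one of them bears the trifluoromethyl group. C7 is a ring carbon that carries O3, and O3 carries O9 at the end of the chain. O3 has a formal positive charge and O9 a formal negative one. Next to C7 in the ring stands C4, a methylene carbon that bears H4. On the right-hand side the former H4 sits on O9, and neither oxygen carries a formal charge. So H4-O9 forms and H4-C4 breaks, while C4-C7 rises to a double bond and C7-O3 drops to a single bond. As drawn, from left to right, this step is a 1,4-shift of a hydrogen from the syn alkyl group of a carbonyl oxide to its end oxygen.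

Two questions stand open. How high is the saddle point between these two structures? And how does that height read when we change the kind of energy in which we count it?

Every number needs its convention, so let us fix ours. The level is ωB97M-V/def2-TZVP//B3LYP-D3(BJ)/def2-SVP in the gas phase, the energies are given in electronic energy and a barrier is counted from the reactant at its lowest located minimum, unless something else is named. Start with the bare electronic energy, where the calculation finds a barrier that comes to 14.4 kcal/mol in electronic energy above the reactant at its lowest located minimum at ωB97M-V/def2-TZVP//B3LYP-D3(BJ)/def2-SVP in the gas phase.

The next kind of energy brings in the vibrations at their zero point. On that scale the step has a barrier that comes to 11.8 kcal/mol in electronic energy with zero-point energy above the reactant at its lowest located minimum at ωB97M-V/def2-TZVP//B3LYP-D3(BJ)/def2-SVP in the gas phase. Thermal terms come next, and the enthalpy scale gives the step a barrier that comes to 11.5 kcal/mol in enthalpy above the reactant at its lowest located minimum at ωB97M-V/def2-TZVP//B3LYP-D3(BJ)/def2-SVP in the gas phase.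

Now for the quantity most people mean when they say barrier. It is the gap between the saddle point and the reactant that transition state theory places in the exponent of a rate constant. In its harmonic form the step shows a barrier that comes to 12.4 kcal/mol in free energy (harmonic, 1 atm) above the reactant at its lowest located minimum at ωB97M-V/def2-TZVP//B3LYP-D3(BJ)/def2-SVP in the gas phase. Treating the low modes in a different way leaves us with a barrier that comes to 12.2 kcal/mol in free energy (low modes after Grimme, 1 atm) above the reactant at its lowest located minimum at ωB97M-V/def2-TZVP//B3LYP-D3(BJ)/def2-SVP in the gas phase.

One choice remains, the standard state. Changing it in the harmonic form, the calculation arrives at a barrier that comes to 12.4 kcal/mol in free energy (harmonic, 1 M) above the reactant at its lowest located minimum at ωB97M-V/def2-TZVP//B3LYP-D3(BJ)/def2-SVP in the gas phase. With the low modes treated separately once again, the step carries a barrier that comes to 12.2 kcal/mol in free energy (low modes after Grimme, 1 M) above the reactant at its lowest located minimum at ωB97M-V/def2-TZVP//B3LYP-D3(BJ)/def2-SVP in the gas phase.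

Where does the step lead? It ends at the product, `OOC1=CC[C@@H](C(F)(F)F)CC1`. The step has a reaction energy of -19.6 kcal/mol in electronic energy between the minima at the two ends of the path at B3LYP-D3(BJ)/def2-SVP in the gas phase. The step shows a reaction energy of -22.2 kcal/mol in electronic energy between the minima at the two ends of the path at ωB97M-V/def2-TZVP//B3LYP-D3(BJ)/def2-SVP in the gas phase.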